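I start with what the forecaster could see. It saw the structures, the bonds that change, the level and the medium. It saw no number from the calculation. I take the same position and read the drawing.

The reaction as drawn is `COCc1cccc[n:6]1.C[CH:8](C)[Br:9]>>COCc1cccc[n+:6]1[CH:8](C)C.[Br-:9]`. The step drawn here, read from left to right, is a Menshutkin-type alkylation of an azine at nitrogen by an alkyl halide. Partner A is `COCc1cccc[n:6]1`, which bears N6, and partner B is `C[CH:8](C)[Br:9]`, which bears C8 and Br9.

What can I read off? Partner A has a six-membered ring with one nitrogen in it. A methoxymethyl group stands on the ring carbon next to that nitrogen. In partner B, C8 carries two methyl groups, one hydrogen and Br9. N6-C8 forms and C8-Br9 breaks. Two neutral molecules go in. A cation and a bromide anion come out.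

Now the forecaster's line of thought. The forecaster reasoned that the methoxymethyl group would get in the way of the approach to C8. The forecaster argued that the two methyl groups on C8 would obstruct the back of that carbon. The forecaster judged the pairing demanding. It expected a barrier clearly above that of a methyl or primary halide with a plain pyridine. The forecaster thought bromide a good leaving group. It expected C8-Br9 to be stretched well beyond its normal length at the transition state. It expected N6-C8 to be still long there. The transition state should be central, it concluded.

I turn to the calculation and begin with the bond that breaks. I take C8-Br9 measuring 2.03 Å at the reactant end of the path as my reference. The saddle point then has C8-Br9 measuring 2.69 Å at the transition state. The forecast of 2.45 Å for C8-Br9 was 0.24 Å too short.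

The bond that forms is my next item. I note N6-C8 measuring 1.51 Å at the product end of the path as its end value. At the saddle point I find N6-C8 measuring 2.41 Å at the transition state. The forecast of 2.20 Å for N6-C8 was 0.21 Å too short.

Now the line of attack. The three reacting atoms show an angle N6-C8-Br9 of 152° at the transition state.

How far has each bond come? I need a yardstick, and the charges are IAO charges and the bond orders are of Wiberg's kind, in the IAO basis, at B3LYP-D3(BJ)/ma-def2-SVP (with p functions on hydrogen). The saddle point carries a bond order of 0.21 for N6-C8 at the transition state and a bond order of 0.36 for C8-Br9. N6-C8 stands at 24% of its change in bond order. C8-Br9 stands at 62% of its change in bond order. On average the two forming and breaking bonds stand at 43% of their change in bond order. I also note a synchronicity of 0.55 at the transition state. On the look of the saddle point, the blind forecast that the transition state would be central holds: the saddle point is central. The path runs in one stage. At the transition state, N6-C8 is less advanced than C8-Br9.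

Where does the charge sit? I compare the two ends of the climb. On the reactant side I read a charge of -0.34 e on N6 at the reactant end of the path, a charge of -0.06 e on C8 and a charge of -0.19 e on Br9. At the saddle point I read a charge of -0.25 e on N6 at the transition state, a charge of 0.14 e on C8 and a charge of -0.72 e on Br9. Partner A has given up 0.18 e of charge at the transition state, and partner B has taken up 0.18 e of charge at the transition state.

One check on the frontier orbitals. The gap from the HOMO of partner A to the LUMO of partner B at B3LYP-D3(BJ)/ma-def2-SVP (with p functions on hydrogen), 6.6 eV, and the gap from the HOMO of partner B to the LUMO of partner A at B3LYP-D3(BJ)/ma-def2-SVP (with p functions on hydrogen), 6.6 eV, are about the same.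

Energies now, and I fix the terms once. Energies are given in free energy (low modes after Grimme, 1 atm) at ωB97M-V/def2-TZVP//B3LYP-D3(BJ)/ma-def2-SVP (with p functions on hydrogen) in a conductor-like polarizable continuum model of acetonitrile, unless something else is named, and a barrier is counted from the separated molecules; the geometries were optimised in that medium too.

What does it cost to bend each partner into shape? The electronic distortion energy of partner A at B3LYP-D3(BJ)/ma-def2-SVP (with p functions on hydrogen) in a conductor-like polarizable continuum model of acetonitrile, 0.5 kcal/mol, is smaller than that of partner B, 20.4 kcal/mol. Against that stands an electronic interaction energy of -8.4 kcal/mol between the two distorted partners at the transition state at B3LYP-D3(BJ)/ma-def2-SVP (with p functions on hydrogen) in a conductor-like polarizable continuum model of acetonitrile.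

For the step as a whole, I write down a -7.0 kcal/mol reaction energy in free energy (low modes after Grimme, 1 atm) between the separate, relaxed molecules of the two sides at ωB97M-V/def2-TZVP//B3LYP-D3(BJ)/ma-def2-SVP (with p functions on hydrogen) in a conductor-like polarizable continuum model of acetonitrile.

That leaves the height of the climb. In electronic energy the calculation gives a barrier of 12.4 kcal/mol in electronic energy above the separated molecules at B3LYP-D3(BJ)/ma-def2-SVP (with p functions on hydrogen) in a conductor-like polarizable continuum model of acetonitrile. In free energy I arrive at a barrier of 31.0 kcal/mol in free energy (low modes after Grimme, 1 atm) above the separated molecules at ωB97M-V/def2-TZVP//B3LYP-D3(BJ)/ma-def2-SVP (with p functions on hydrogen) in a conductor-like polarizable continuum model of acetonitrile. The blind forecast of 27.5 kcal/mol for the barrier in free energy (low modes after Grimme, 1 atm) above the separated molecules at ωB97M-V/def2-TZVP//B3LYP-D3(BJ)/ma-def2-SVP (with p functions on hydrogen) in a conductor-like polarizable continuum model of acetonitrile was 3.5 kcal/mol too low.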